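`COc1cccc([C:3]2=[CH:2][CH2:4][CH:11]=[CH:6][CH2:8]2)c1`

H4-H8 is the one new bond, and to make it H4-C4 and C8-H8 have to break. In `COc1cccc([C:3]2=[CH:2][CH2:4][CH:11]=[CH:6][CH2:8]2)c1`, C4 and C8 are the two ring carbons that carry two hydrogens each, three bonds apart whichever way round the six-membered ring one counts. C3, bonded to C8, carries the methoxyphenyl group. C2-C3 and C6-C11 are the two double bonds of the ring as drawn. C4-C2, C4-C11, C3-C8 and C8-C6 gain double-bond character in the same step, and the products are `COc1cccc(-c2ccccc2)c1` and `[H][H]`. The step drawn here, read from left to right, is a loss of dihydrogen from a cyclohexa-1,4-diene to an arene.

What has to be known about this saddle point? It was optimised at B3LYP-D3(BJ)/def2-SVP, as were the minima on both sides, and each other level here is a single point on those geometries. A careful reader has two questions. How far does the barrier differ from level to level? And does the sign of the reaction energy stay the same? Any number also needs its terms stated. The level is B3LYP-D3(BJ)/def2-SVP in the gas phase and the energies are given in electronic energy, unless something else is named; a barrier is counted from the reactant at its lowest located minimum.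

Three other levels need checking, one at a time, and the differences come ahead of the barriers. For the first of them, in electronic energy in the gas phase, the change from B3LYP-D3(BJ)/def2-SVP to M06-2X/6-311+G(d,p)//B3LYP-D3(BJ)/def2-SVP raises the barrier, counted from the reactant at its lowest located minimum, by 3.8 kcal/mol. Does that number stay when the basis set is exchanged? Here, in electronic energy in the gas phase, the change from B3LYP-D3(BJ)/def2-SVP to M06-2X/def2-TZVP//B3LYP-D3(BJ)/def2-SVP raises the barrier, counted from the reactant at its lowest located minimum, by 3.9 kcal/mol. A different functional on that basis set is the remaining test, and in electronic energy in the gas phase, the change from B3LYP-D3(BJ)/def2-SVP to ωB97M-V/def2-TZVP//B3LYP-D3(BJ)/def2-SVP raises the barrier, counted from the reactant at its lowest located minimum, by 3.1 kcal/mol.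

Differences alone leave the main question open: how high is the saddle point itself? At the level of the geometries, the calculation arrives at a 46.2 kcal/mol barrier in electronic energy above the reactant at its lowest located minimum at B3LYP-D3(BJ)/def2-SVP in the gas phase. The first single point brings a 50.0 kcal/mol barrier in electronic energy above the reactant at its lowest located minimum at M06-2X/6-311+G(d,p)//B3LYP-D3(BJ)/def2-SVP in the gas phase. Next in the same order comes a 50.2 kcal/mol barrier in electronic energy above the reactant at its lowest located minimum at M06-2X/def2-TZVP//B3LYP-D3(BJ)/def2-SVP in the gas phase. The remaining level yields a 49.3 kcal/mol barrier in electronic energy above the reactant at its lowest located minimum at ωB97M-V/def2-TZVP//B3LYP-D3(BJ)/def2-SVP in the gas phase.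

Now the two ends of the step, with the arene and dihydrogen apart from each other. What does the step cost or return? At the level of the geometries, the step has a -1.8 kcal/mol reaction energy in electronic energy between the separate, relaxed molecules of the two sides at B3LYP-D3(BJ)/def2-SVP in the gas phase. The first single point assigns it a -0.3 kcal/mol reaction energy in electronic energy between the separate, relaxed molecules of the two sides at M06-2X/6-311+G(d,p)//B3LYP-D3(BJ)/def2-SVP in the gas phase. Next comes a -0.8 kcal/mol reaction energy in electronic energy between the separate, relaxed molecules of the two sides at M06-2X/def2-TZVP//B3LYP-D3(BJ)/def2-SVP in the gas phase. The remaining level returns a 0.4 kcal/mol reaction energy in electronic energy between the separate, relaxed molecules of the two sides at ωB97M-V/def2-TZVP//B3LYP-D3(BJ)/def2-SVP in the gas phase.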